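Look at the reactant, `C=[CH:7][CH:8](C)/[C:1](N)=[N:9]/N`, and read the neighbours off the drawing. C8 is a carbon with four different partners: a hydrogen, a methyl group, the vinyl carbon C7 and the amidine-type carbon C1. C1 itself holds an amino group and a double bond to N9, and N9 carries a further amino group. C7 is the inner carbon of a terminal vinyl group.

Now the product, `C=[CH:7][N:9](N)/[C:1](N)=[CH:8]\C`. Where has the vinyl group gone? It sits on N9. So C8-C7 breaks and C7-N9 forms. What happens to the atoms in between? C8-C1 rises to a double bond, and C1-N9 drops to a single bond. The vinyl carbon moves from one end of the three-atom chain C8, C1, N9 to the other end, and the double bond moves the opposite way.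

Which atoms take part at the saddle point? C7, C8, C1 and N9, and there the reacting atoms form a ring of four atoms. The saddle point and the minima on both sides of it were optimised at B3LYP-D3(BJ)/def2-SVP; the other levels are single points on those structures.

Here you need to fix what an energy means, and the convention is this: what follows is electronic energy at B3LYP-D3(BJ)/def2-SVP in the gas phase wherever nothing else is named, with each barrier counted from the minimum at the reactant end of the path.

Two things are open. By how much does the barrier differ when you change the level? And what part does the dispersion term have in it?

Take the dispersion term to begin with: at B3LYP-D3(BJ)/def2-SVP, in electronic energy, the D3(BJ) dispersion term moves the barrier, counted from the minimum at the reactant end of the path, by 0.0 kcal/mol, which counts as about the same. Next comes the change of level to a different functional and basis set: going from B3LYP-D3(BJ)/def2-SVP to M06-2X/def2-TZVP//B3LYP-D3(BJ)/def2-SVP, in electronic energy in the gas phase, raises the barrier, counted from the minimum at the reactant end of the path, by 2.6 kcal/mol. And for the remaining level, going from B3LYP-D3(BJ)/def2-SVP to ωB97M-V/def2-TZVP//B3LYP-D3(BJ)/def2-SVP, in electronic energy in the gas phase, raises the barrier, counted from the minimum at the reactant end of the path, by 2.2 kcal/mol.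

How high is the barrier itself at each of these levels? For this vinyl shift, keeping the structures of the saddle point and of the minima on both sides as B3LYP-D3(BJ)/def2-SVP gave them, the barrier in electronic energy above the minimum at the reactant end of the path in the gas phase is 62.4 kcal/mol at B3LYP-D3(BJ)/def2-SVP, 62.4 kcal/mol at B3LYP/def2-SVP, 65.0 kcal/mol at M06-2X/def2-TZVP and 64.6 kcal/mol at ωB97M-V/def2-TZVP.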